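The two molecules are a furan that carries a chlorine next to the ring oxygen and an aldehyde whose carbonyl carbon hangs on a cyclopropyl ring.

`Cl[c:9]1o[cH:8][cH:3][cH:2]1.C1CC1[CH:6]=[O:5]>>Cl[C@:9]12O[C@H:8]([CH:3]=[CH:2]1)[C@@H:6](C1CC1)[O:5]2`

As drawn, two bonds form, C8-C6 and C9-O5, and the product is a bicycle with an oxygen bridge. The reacting atoms make a ring of six atoms at the exo transition state.

For the furan and the aldehyde, at the reactant end of the path the two partners lie side by side in one complex.

In the order reactant end of the path, transition state, product end, the bonds that change have these Wiberg orders (IAO basis, at B3LYP-D3(BJ)/def2-SVP): C8-C6 0.00, 0.59, 0.94; C9-O5 0.00, 0.35, 0.92; C3-C2 1.24, 1.62, 1.90; C8-C3 1.65, 1.19, 0.99; C2-C9 1.59, 1.21, 0.96; C6-O5 1.88, 1.33, 0.93.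

C8 is the unsubstituted furan carbon beside the ring oxygen, C6 the carbonyl carbon that bears the cyclopropyl group, C9 the furan carbon that bears chlorine, and O5 the carbonyl oxygen. In the calculation, of the bonds that form or break, C8-C6, which forms, has come furthest at the transition state, 63% of its change in bond order, and C9-O5, which forms, least, 38%.

In the mode that belongs to the single imaginary frequency of 528i cm-1 at the transition state, C8-C6 has the largest share of the stretching of the two forming bonds: 61%.

In e, and once more in the order reactant end of the path, transition state, product end, the labelled atoms bear these IAO charges, at B3LYP-D3(BJ)/def2-SVP: C8 0.00, 0.03, 0.06; C3 -0.19, -0.13, -0.16; C2 -0.21, -0.17, -0.16; C9 0.13, 0.27, 0.38; C6 0.27, 0.14, 0.09; O5 -0.40, -0.49, -0.40.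

For the carbonyl carbon, bonded in the drawing to O5, to the cyclopropyl ring and to one hydrogen, the largest shift toward negative charge among the labelled atoms on the way to the transition state is C6's: 0.13 e.

At the other end of the furan, where chlorine and the ring oxygen are both attached to one carbon, the largest shift toward positive charge among the labelled atoms on the way to the transition state is C9's: 0.14 e.

Added up over the changing bonds that end at one atom, the Wiberg orders at the reactant end of the path, at the transition state and at the product end come to: C6 (C8-C6 and C6-O5): 1.88, 1.92, 1.87, the same within 0.10 at all three; C9 (C9-O5 and C2-C9): 1.59, 1.56, 1.88, at the transition state neither lowest nor highest by as much as 0.10.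

For the chlorofuran and the cyclopropyl aldehyde the computed step has a 27.0 kcal/mol barrier in electronic energy above the separated molecules at ωB97M-V/def2-TZVP//B3LYP-D3(BJ)/def2-SVP in the gas phase.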